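`c1ccc(-[c:1]2nc[cH:7][n:3][n:6]2)cc1.Cl[C:2]#[CH:9]`

The bonds that have to be made and broken join or part the labelled atoms C1, C2, C7, C9, N3 and N6, and the reaction as drawn names them: `c1ccc(-[c:1]2nc[cH:7][n:3][n:6]2)cc1.Cl[C:2]#[CH:9]>>Cl[c:2]1[c:1](-c2ccccc2)nc[cH:7][cH:9]1.[N:3]#[N:6]`. As drawn, from left to right, this step is a Diels-Alder reaction of a triazine or pyridazine with an alkyne in which dinitrogen leaves in the same kinetic step. From the saddle point the path followed at this level leads down to the aromatic ring and dinitrogen and passes the bicyclic adduct's geometry without stopping at a minimum. The left side holds two molecules. One, `c1ccc(-[c:1]2nc[cH:7][n:3][n:6]2)cc1`, is a six-membered triazine ring with a phenyl group on C1; the ring runs from C1 through N6 and N3 to C7, then through an unlabelled carbon and an unlabelled nitrogen back to C1. The other, `[CH:9]#[C:2]Cl`, is a terminal alkyne: C2 carries the chlorine, C9 carries the hydrogen, and C2-C9 is the triple bond. The right side also holds two molecules: `Cl[c:2]1[cH:9][cH:7]cn[c:1]1-c1ccccc1`, a pyridine ring with the phenyl group on C1 and the chlorine on C2, and `[N:3]#[N:6]`, dinitrogen, made up of N3 and N6. Two bonds are new on the product side: C1-C2 joins the phenyl-bearing carbon to the chlorine-bearing carbon, and C7-C9 joins two carbons that each carry a hydrogen. Two bonds are gone: C1-N6 and N3-C7, the ring bonds that tied the two adjacent nitrogens to carbon. On the product side, N6-N3 is the triple bond of dinitrogen, and C2-C9 is a bond of the pyridine ring. Both reaction energies are taken between the separate, relaxed molecules of the two sides, the reactant side's energy being taken off the product side's; geometries, harmonic frequencies and energies are all computed at B3LYP-D3(BJ)/def2-SVP in the gas phase; throughout this class two molecules become two others; free energies are for ideal gases at 298.15 K, each species at 1 atm. In electronic energy the reaction energy is -100.9 kcal/mol, in free energy -98.8 kcal/mol: this step's correction comes to +2.1 kcal/mol. By itself the entropy term is +1.3 kcal/mol: no molecule is gained or lost, so little free motion is traded for vibration or back; beside the entropy term stands +0.8 kcal/mol of zero-point energy and thermal enthalpy. Leaving the class aside and counting all 2,071 computed steps in which two molecules become two others, none larger than 23 non-hydrogen atoms, +1.9 kcal/mol is the median correction, and from +0.1 kcal/mol to +3.7 kcal/mol lie four in five; a step of an unknown class can go by this: add 1.9 kcal/mol to its electronic reaction energy, give or take 1.8 kcal/mol. A step run backwards has the opposite correction, though, so that estimate holds only for steps like those counted. In this one class 156 steps are counted: median correction +3.9 kcal/mol, four fifths of them between +2.1 kcal/mol and +4.9 kcal/mol; this step lies at the lower end of that range. With the class known, add 3.9 kcal/mol to a further step's electronic reaction energy to get the one in free energy, with a margin of 1.8 kcal/mol, that range's farthest reach from its median; the margins told here describe the correction's spread, not the reaction energy's accuracy. Worked on this step, the rule by the count of molecules gives -99.0 kcal/mol; computed: -98.8 kcal/mol; 0.2 kcal/mol apart, inside the count's margin of 1.8 kcal/mol. With the class known, -100.9 kcal/mol plus 3.9 kcal/mol comes to -97.0 kcal/mol, which leaves 1.8 kcal/mol to the computed -98.8 kcal/mol, inside the class's margin of 1.8 kcal/mol; on this step the rule by the count of molecules is the closer of the two.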